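What did the forecaster have to go on? It had the drawn reaction `C=[C:3](/[CH:6]=[CH:7]\C)[CH:9](N)[NH2:1]>>[H]/[N:1]=[CH:9]/N.C=[C:3]=[CH:6][CH2:7]C`, the list of bonds that change, the method and the medium. It had no energy, no length and no bond order. Whatever it said about the saddle point had to come out of the connectivity alone.

What does the connectivity say? In `C=[C:3](/[CH:6]=[CH:7]\C)[CH:9](N)[NH2:1]` the carbon C9 carries two amino groups and is joined to C3. One of these amino groups holds N1 and its hydrogen H1. C3 is linked to C6, and C6 is doubly bonded to C7, which bears a methyl group. On the way to `[H]/[N:1]=[CH:9]/N` and `C=[C:3]=[CH:6][CH2:7]C`, N1-H1 breaks, C7-H1 forms and C9-C3 breaks. C9-N1 rises to a double bond, C3-C6 rises to a double bond, and C6-C7 drops to a single bond. The six atoms H1, N1, C9, C3, C6 and C7 close a ring through which all of this can pass.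

From there the forecaster reasoned as follows. It thought that the lone pair of the second amino group on C9 should support the growing imine and weaken the bond from C9 to C3. The cleavage of the carbon framework was therefore expected to be comparatively advanced. The forecaster argued that this amino group would take something off the usual cost of a thermal hydrogen shift of this kind, and that the cumulated double bonds of the hydrocarbon product would add something back. The hydrogen was expected to lie roughly midway between its two partners. The breaking carbon-carbon bond should be stretched past bonding distance but should still be short of full separation. With breaking somewhat in front of the hydrogen's arrival and neither finished, the forecaster judged the transition state to be central.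

What has to be known now? To begin with, where the hydrogen sits. The optimised saddle point has C7-H1 measuring 1.53 Å at the transition state, and the forecast of 1.45 Å for C7-H1 was 0.08 Å too short, which counts as a hit. Its old partner still has to be placed: the same structure shows N1-H1 measuring 1.20 Å, against N1-H1 measuring 1.02 Å at the reactant end of the path. The hydrogen thus sits nearer to N1 than the guess of roughly midway had put it.

How wide has the carbon framework opened? The bond starts with C9-C3 measuring 1.52 Å, and the saddle point has C9-C3 measuring 2.41 Å at the transition state. On this distance, the forecast of 2.15 Å for C9-C3 was 0.26 Å too short.

Lengths do not say how much bonding is left, and for that a definition is needed: the bond orders are of Wiberg's kind, in the IAO basis and the charges are IAO charges, at B3LYP-D3(BJ)/def2-SVP. By this count C9-C3 has made 75% of its change in bond order at the transition state, while N1-H1 has made 38% of its change in bond order and C7-H1 has made 33% of its change in bond order. Put side by side, the bond order of N1-H1 at the transition state, 0.58, is larger than that of C9-C3, 0.25. The bonds that only change their order can be asked too: the calculation finds a bond order of 1.40 for C9-N1 at the transition state, a bond order of 1.54 for C3-C6 and a bond order of 1.34 for C6-C7. As for the sequence, along the path C9-C3 changes before C7-H1, and the path runs in one stage. Where does the saddle point stand as a whole? On average the three forming and breaking bonds stand at 49% of their change in bond order at the transition state, and the blind forecast that the transition state would be central holds: this is a central transition state.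

What remains is the height, and an energy needs a convention before it means anything: the level is ωB97M-V/def2-TZVP//B3LYP-D3(BJ)/def2-SVP in the gas phase and the energies are given in electronic energy, unless something else is named; a barrier is counted from the minimum at the reactant end of the path. The two ends of the path are separated by a reaction energy in electronic energy between the minima at the two ends of the path at ωB97M-V/def2-TZVP//B3LYP-D3(BJ)/def2-SVP in the gas phase that comes to 12.4 kcal/mol. How much does the answer depend on the functional? One of the three gives a 46.3 kcal/mol barrier in electronic energy above the minimum at the reactant end of the path at B3LYP-D3(BJ)/def2-SVP in the gas phase. A second gives a 53.6 kcal/mol barrier in electronic energy above the minimum at the reactant end of the path at M06-2X/def2-TZVP//B3LYP-D3(BJ)/def2-SVP in the gas phase. The third yields a 55.0 kcal/mol barrier in electronic energy above the minimum at the reactant end of the path at ωB97M-V/def2-TZVP//B3LYP-D3(BJ)/def2-SVP in the gas phase. The blind forecast of 38.0 kcal/mol for the barrier in electronic energy above the minimum at the reactant end of the path at ωB97M-V/def2-TZVP//B3LYP-D3(BJ)/def2-SVP in the gas phase was 17.0 kcal/mol too low.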